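The question: which bonds change in the step `Clc1ccc(/[CH:2]=[S+:6]/[O-:9])cc1.Br[C:5]#[CH:1]>>Clc1ccc([C@H:2]2[S:6][O:9][C:5](Br)=[CH:1]2)cc1`, and what barrier does the calculation give for it?

C2 carries one hydrogen and a chlorophenyl group, with the chlorine para to C2, and a double bond joins it to S6. S6 has a formal positive charge and a single bond to O9, and O9 has a formal negative charge. So `[O-:9]/[S+:6]=[CH:2]/c1ccc(Cl)cc1` presents a chain of three atoms, C2, S6 and O9, with carbon at one end, oxygen at the other and sulfur between them. In the partner `[CH:1]#[C:5]Br`, C5 carries the bromine, C1 carries a hydrogen, and a triple bond joins them.

Now the product, `Clc1ccc([C@@H:2]2[CH:1]=[C:5](Br)[O:9][S:6]2)cc1`. Its ring has five atoms, in the order C2, S6, O9, C5, C1 and back to C2. Reading round that ring gives the new connections: C2, the carbon with the chlorophenyl group, is bonded to C1, the carbon with the hydrogen, and O9 is bonded to C5, the carbon with the bromine. So each end of the chain meets one end of the triple bond, and two bonds form in the same step: C2-C1 and O9-C5. The bromine stays on C5 and the chlorophenyl group stays on C2. C2 now has four different groups on it, a hydrogen, the chlorophenyl group, S6 and C1, and it is a stereocentre in the drawing. C2-S6 drops to a single bond. C1-C5 goes from a triple to a double bond, and that double bond stays in the ring, with O9 on C5 and C2 on C1. S6 has two single bonds, one to C2 and one to O9, and the product is drawn with no formal charges.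

At the saddle point of this step the reacting atoms form a ring of five atoms. How high that saddle point stands is the next question.

No structure was relaxed in a solvent: each number there rests on single points at the gas-phase geometries and is set against the gas phase; energies are electronic, at B3LYP-D3(BJ)/def2-SVP, the barrier counted from the complex of the two partners; 0.5 kcal/mol or less counts as about the same. The calculation finds a barrier of 14.9 kcal/mol in the gas phase for this step. The conductor-like model raises the barrier by 1.4 kcal/mol in acetonitrile and raises it by 0.8 kcal/mol in toluene. SMD raises the barrier by 0.5 kcal/mol in acetonitrile and raises it by 0.1 kcal/mol in toluene: both count as about the same as in the gas phase. Between the conductor-like model and SMD the barrier differs most for acetonitrile: by 0.9 kcal/mol, SMD's being the lower. The charges are IAO charges. The labelled atoms are C1 and C5 of the alkyne and C2, S6 and O9 of the other partner: at them C2-C1 and O9-C5 form, C2-S6 drops to a single bond, and C1-C5 goes from a triple to a double bond. The labelled atoms bear 0.40 e less charge, whatever its sign, at the transition state than at the reactant end of the path. Of every 100 steps computed alike whose labelled atoms bear over 0.10 e less charge, signs aside, at the transition state, acetonitrile in the conductor-like model lowers the barrier in 31, leaves it about the same in 35 and raises it in 34: this step is one of the 34 with the higher barrier; in SMD acetonitrile leaves this step's barrier about the same. Oxidised sulfur needs a larger basis than def2-SVP. With the geometries unchanged, a better level, ωB97M-V/def2-TZVP, gives this step a gas-phase barrier of 22.0 kcal/mol.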